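How high is the barrier of this step, when one saddle point can be quoted with several different numbers?

Let us begin with the structures: `C/[CH:8]=[CH:7]/[CH:4]=[CH2:6].COCC[CH:1]=[O:9]>>COCC[C@H:1]1[CH2:6][CH:4]=[CH:7][C@@H:8](C)[O:9]1`. A methyl group sits on C8, at one end of the diene, and the other end, C6, is a bare methylene end. C1 is the aldehyde carbon, O9 is its oxygen, and C1 carries a methoxyethyl chain. Two bonds form, C6-C1 and C8-O9. C1-O9 drops to a single bond, C6-C4 and C7-C8 each drop to a single bond, and C4-C7 rises to a double bond. The product is a ring of six atoms. The step drawn here, read from left to right, is a hetero-Diels-Alder reaction of a diene with a heterodienophile.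

The forecaster judged the aldehyde a simple unactivated one. It expected no lowering of the barrier from that partner. The forecaster reasoned that the methyl group on C8 would add a cost at the forming C8-O9 bond. Those two points should fix the height of the climb. For the other end of the path, the forecaster reasoned that two pi bonds would give way to two sigma bonds. It expected the loss of diene conjugation to count against that gain. The forecaster expected an exothermic step. It thought the strong carbonyl pi bond would make the step less exothermic than an all-carbon analogue.

Now the energies. For what follows, the level is ωB97M-V/def2-TZVP//B3LYP-D3(BJ)/def2-SVP in the gas phase, the energies are given in electronic energy and a barrier is counted from the separated molecules, unless something else is named. The calculation gives a 24.5 kcal/mol barrier above the separated molecules, in electronic energy at ωB97M-V/def2-TZVP//B3LYP-D3(BJ)/def2-SVP in the gas phase. On the height of the climb, the blind forecast of 26.0 kcal/mol for the barrier in electronic energy above the separated molecules at ωB97M-V/def2-TZVP//B3LYP-D3(BJ)/def2-SVP in the gas phase was 1.5 kcal/mol too high, which counts as a hit.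

Every barrier needs a starting point, and this one has a second. That start gives a 25.5 kcal/mol barrier above the complex of the two partners, in electronic energy at ωB97M-V/def2-TZVP//B3LYP-D3(BJ)/def2-SVP in the gas phase. How far apart do the two zeros lie? Counted from the complex of the two partners the barrier in electronic energy at B3LYP-D3(BJ)/def2-SVP in the gas phase is 2.3 kcal/mol higher than counted from the separated molecules. One caution: in a basis of this size each partner borrows the other's basis functions once the two are close, which lowers the complex and the transition state by a few kcal/mol against the separated molecules (basis-set superposition).

The second thing that can vary is the method, with the structures left untouched. Side by side, keeping the structures of the saddle point and of the minima on both sides as B3LYP-D3(BJ)/def2-SVP gave them, the barrier in electronic energy above the separated molecules in the gas phase is 19.8 kcal/mol at B3LYP-D3(BJ)/def2-SVP, 24.9 kcal/mol at M06-2X/def2-TZVP, 23.0 kcal/mol at ωB97X-D/def2-SVP, 25.9 kcal/mol at ωB97X-D/def2-TZVP and 24.5 kcal/mol at ωB97M-V/def2-TZVP. The same values can also be read as steps away from the method of the geometries. With B3LYP-D3(BJ)/def2-SVP as the reference, M06-2X/def2-TZVP//B3LYP-D3(BJ)/def2-SVP gives a barrier, counted from the separated molecules, that is 5.1 kcal/mol higher, in electronic energy in the gas phase. Next, with B3LYP-D3(BJ)/def2-SVP as the reference, ωB97X-D/def2-SVP//B3LYP-D3(BJ)/def2-SVP gives a barrier, counted from the separated molecules, that is 3.2 kcal/mol higher, in electronic energy in the gas phase. Then, with B3LYP-D3(BJ)/def2-SVP as the reference, ωB97X-D/def2-TZVP//B3LYP-D3(BJ)/def2-SVP gives a barrier, counted from the separated molecules, that is 6.1 kcal/mol higher, in electronic energy in the gas phase.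

The surroundings of the molecules come last among the barriers. At B3LYP-D3(BJ)/def2-SVP, in electronic energy, a conductor-like polarizable continuum model of toluene in place of the gas phase moves the barrier, counted from the separated molecules, by 0.6 kcal/mol: the two values count as about the same. A different solvent comes next: at B3LYP-D3(BJ)/def2-SVP, in electronic energy, a conductor-like polarizable continuum model of acetonitrile in place of the gas phase raises the barrier, counted from the separated molecules, by 1.1 kcal/mol, and at B3LYP-D3(BJ)/def2-SVP, in electronic energy, the SMD (solvation model based on density) continuum model of acetonitrile in place of the gas phase raises the barrier, counted from the separated molecules, by 1.2 kcal/mol.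

Finally, where does the step lead? The step ends with a reaction energy that comes to -29.3 kcal/mol between the separate, relaxed molecules of the two sides, in electronic energy at ωB97M-V/def2-TZVP//B3LYP-D3(BJ)/def2-SVP in the gas phase. The blind forecast of -20.0 kcal/mol for the reaction energy in electronic energy between the separate, relaxed molecules of the two sides at ωB97M-V/def2-TZVP//B3LYP-D3(BJ)/def2-SVP in the gas phase was 9.3 kcal/mol too high. The path shows a reaction energy that comes to -22.2 kcal/mol between the minima at the two ends of the path, in electronic energy at ωB97M-V/def2-TZVP//B3LYP-D3(BJ)/def2-SVP in the gas phase. It also has a reaction energy that comes to -20.1 kcal/mol between the minima at the two ends of the path, in electronic energy at B3LYP-D3(BJ)/def2-SVP in the gas phase.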